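Read the drawing before anything else. The starting structure `CC[C@@:6]1(c2cccc([N+](=O)[O-])c2)[CH2:7][C:3](=O)[O:4]1` holds a four-membered ring. C6 is a ring carbon that carries an ethyl group and an aryl ring, and that aryl ring bears a nitro group. C7, bonded to C6 and C3, is a methylene. C3 is the carbonyl carbon of the ring, with a second oxygen doubly bonded to it outside the ring. O4 is the ring oxygen that links C3 back to C6. The ring has two pairs of opposite bonds, and each path takes one pair.

What does each path have to do? One path is the loss of a ketene, `CC[C@@:6]1(c2cccc([N+](=O)[O-])c2)[CH2:7][C:3](=O)[O:4]1>>CC[C:6](c1cccc([N+](=O)[O-])c1)=[O:4].O=[C:3]=[CH2:7]`. Here C7-C6 breaks and O4-C3 breaks. C6-O4 rises to a double bond, and C7-C3 rises to a double bond. The products are the ketone `CCC(=O)c1cccc([N+](=O)[O-])c1` and ketene, `C=C=O`. The other path is the loss of carbon dioxide, `CC[C@:6]1(c2cccc([N+](=O)[O-])c2)[CH2:7][C:3](=O)[O:4]1>>CC[C:6](c1cccc([N+](=O)[O-])c1)=[CH2:7].O=[C:3]=[O:4]`. Here C7-C3 breaks and C6-O4 breaks. C7-C6 rises to a double bond, and O4-C3 rises to a double bond. The products are the alkene `C=C(CC)c1cccc([N+](=O)[O-])c1` and carbon dioxide, `O=C=O`. The starting structures drawn for the two paths are mirror images, but either enantiomer can take either path.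

The drawing gives no energies. What could be guessed from it alone? The forecaster reasoned that the substitution at C6 would decide which pair of bonds stretches more readily. It thought that a tertiary benzylic C6 could bear positive charge as C6-O4 stretched. The forecaster expected that the nitro group would dampen this effect. It reasoned that the very stable carbon dioxide would pull that transition state down. It judged that C7-C6 would be stronger and less polarizable, and that ketene would bring far less stabilization. The forecaster expected that the loss of carbon dioxide would have the lower barrier, and it guessed a figure for the gap.

Convention comes before any energy: the level is ωB97M-V/def2-TZVP//B3LYP-D3(BJ)/def2-SVP in the gas phase and the energies are given in electronic energy, unless something else is named; a barrier is counted from the reactant at its lowest located minimum. The blind forecast that the loss of carbon dioxide path would have the lower barrier holds: the barrier in electronic energy above the reactant at its lowest located minimum at ωB97M-V/def2-TZVP//B3LYP-D3(BJ)/def2-SVP in the gas phase on the loss of a ketene path, 55.0 kcal/mol, is higher than that on the loss of carbon dioxide path, 39.5 kcal/mol. As to the width of the gap, the blind forecast of 12.0 kcal/mol for the gap by which the loss of carbon dioxide path would lie below the other, both barriers taken in electronic energy above the reactant at its lowest located minimum at ωB97M-V/def2-TZVP//B3LYP-D3(BJ)/def2-SVP in the gas phase, came out 3.5 kcal/mol too small.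

What is the gap itself? In the calculation, the barrier in electronic energy above the reactant at its lowest located minimum at ωB97M-V/def2-TZVP//B3LYP-D3(BJ)/def2-SVP in the gas phase of the loss of a ketene path lies 15.5 kcal/mol above that of the loss of carbon dioxide path. The loss of carbon dioxide path is favoured over the loss of a ketene path, of the paths computed. Does that hang on the method? For comparison, the barrier in electronic energy above the reactant at its lowest located minimum at B3LYP-D3(BJ)/def2-SVP in the gas phase on the loss of a ketene path, 48.5 kcal/mol, is higher than that on the loss of carbon dioxide path, 34.1 kcal/mol. And what of the two sides of each reaction, products against reactant? On that, the reaction energy in electronic energy between the separate, relaxed molecules of the two sides at ωB97M-V/def2-TZVP//B3LYP-D3(BJ)/def2-SVP in the gas phase on the loss of carbon dioxide path, -6.7 kcal/mol, is lower than that on the loss of a ketene path, 27.4 kcal/mol.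

That leaves the saddle points, and what has to be known there is geometry and charge, where the charges are IAO charges and the bond orders are of Wiberg's kind, in the IAO basis, at B3LYP-D3(BJ)/def2-SVP. Take the loss of a ketene. The optimised structure shows lengths of 2.41 Å for C7-C6 and 1.63 Å for O4-C3 at the transition state of the loss of a ketene path. Which of the two breaking bonds has moved on the more? C7-C6 is further along than O4-C3 at the transition state of the loss of a ketene path. The same two questions go to the rival path. Its optimised structure shows lengths of 1.74 Å for C7-C3 and 2.21 Å for C6-O4 at the transition state of the loss of carbon dioxide path. C6-O4 is further along than C7-C3 at the transition state of the loss of carbon dioxide path. Where does each saddle point stand between reactant and products? The transition state is central in both paths.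

How do the charges on the ring atoms compare, atom by atom? For the atom bearing the aryl ring and the ethyl group, the charge on C6 at the transition state of the loss of a ketene path, 0.35 e, is more positive than that at the transition state of the loss of carbon dioxide path, 0.24 e. And the ring oxygen? The charge on O4 at the transition state of the loss of a ketene path, -0.38 e, is more positive than that at the transition state of the loss of carbon dioxide path, -0.54 e. The methylene carbon has its own contrast: the charge on C7 at the transition state of the loss of a ketene path, -0.45 e, is more negative than that at the transition state of the loss of carbon dioxide path, -0.37 e. That leaves the carbonyl carbon, where the charge on C3 at the transition state of the loss of carbon dioxide path, 0.57 e, is more positive than that at the transition state of the loss of a ketene path, 0.45 e. Does the charge on C3 at the transition state go along with the barrier here?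

In this pair the lower barrier in electronic energy above the reactant at its lowest located minimum at ωB97M-V/def2-TZVP//B3LYP-D3(BJ)/def2-SVP in the gas phase goes with the more positive charge on C3 at the transition state.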